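`C[N-:4][N+:9]#[C:1]C(F)(F)F.COC(=O)[CH:6]=[CH2:5]>>COC(=O)[C@H:6]1[N:4](C)[N:9]=[C:1](C(F)(F)F)[CH2:5]1`

`C[N-:4][N+:9]#[C:1]C(F)(F)F.C[CH:6]=[CH2:5]>>C[N:4]1[N:9]=[C:1](C(F)(F)F)[CH2:5][C@@H:6]1C`

The two reactions drawn here belong to one class: read from left to right, each is a 1,3-dipolar cycloaddition of a nitrile imine to an alkene.

Both the methoxycarbonyl member and the methyl member start from the same nitrile imine, a chain of three atoms: N4, N9 and C1. N4 carries a methyl group and the negative charge, N9 carries the positive charge, and C1 is triple-bonded to N9 and bears a trifluoromethyl group. The partner in each case is an alkene with a methylene end, C5, double-bonded to C6, and C6 holds one hydrogen and one other group. Two bonds form: C1-C5 joins the carbon with the trifluoromethyl group to the methylene end, and N4-C6 joins the methylated nitrogen to the substituted alkene carbon. No bond breaks outright. C5-C6 drops to a single bond, and C1-N9 drops to a double bond.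

The one group that is changed sits directly on C6, an atom that gains a bond: a methoxycarbonyl group in the methoxycarbonyl member, a methyl group in the methyl member. Each product is a five-membered ring of N4, N9, C1, C5 and C6. The ring has a methyl group on N4, a trifluoromethyl group on C1 and a methylene at C5, and C6 holds the changed group.

The kind of energy and the medium stay the same throughout: electronic energy, in the gas phase; gaps of 1.0 kcal/mol or less are left uncalled; the zero of both barriers is the separated molecules; both levels use one set of geometries, optimised at B3LYP-D3(BJ)/def2-SVP. At M06-2X/def2-TZVP the calculation gives 3.9 kcal/mol for the methoxycarbonyl member and 7.9 kcal/mol for the methyl member; between the two lies a gap of 4.0 kcal/mol, the methoxycarbonyl member being the lower. At ωB97M-V/def2-TZVP one finds a barrier of 2.6 kcal/mol for the methoxycarbonyl member and of 6.5 kcal/mol for the methyl member; the gap is 3.9 kcal/mol, and the lower barrier is the methoxycarbonyl member's. The change from M06-2X/def2-TZVP to ωB97M-V/def2-TZVP moves the methoxycarbonyl member's barrier by -1.3 kcal/mol and the methyl member's by -1.4 kcal/mol; the gap between the two, counted as the methyl member's barrier less the methoxycarbonyl member's, changes from +4.0 kcal/mol to +3.9 kcal/mol, by 0.1 kcal/mol. With 115 pairs of 134 reactions of this class counted, a gap moves by 0.2 kcal/mol in the median where a barrier moves by 1.4 kcal/mol (sizes alone), and by 0.4 kcal/mol or less in eight pairs of ten; where the gap is called at M06-2X/def2-TZVP, in 83 pairs, the order holds at ωB97M-V/def2-TZVP in 81, turns in none and is too close to call in 2; the count takes in this pair too. Where a further pair of the class comes in, the gap at ωB97M-V/def2-TZVP is estimated as the gap at M06-2X/def2-TZVP, plus or minus 0.4 kcal/mol in eight cases of ten; a barrier by itself moves by 1.4 kcal/mol in the median, at least twice as far as a gap (0.2 kcal/mol); how true either level is lies outside these numbers. Worked on this pair: a move of 0.1 kcal/mol, within the allowance of 0.4 kcal/mol; the methoxycarbonyl member has the lower barrier at M06-2X/def2-TZVP and at ωB97M-V/def2-TZVP alike: the order holds.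

How often such an estimate holds was counted on some computed cases of the class; for further cases it may hold less often.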